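Which bonds have to be made and broken in `C1CC1/[CH:3]=[CH:7]/[CH:6]=[CH:1]\[CH:9]=[CH2:5]>>C1CC1[C@@H:3]1[CH2:5][CH:9]=[CH:1][CH:6]=[CH:7]1`? Take the labels in turn, and you find one new bond: C5-C3 forms. What happens to the bonds in between? C5-C9, C1-C6 and C7-C3 each drop to a single bond, while C9-C1 and C6-C7 each rise to a double bond. Does any bond break outright? Nothing breaks here: five bonds change their order and one bond is new. All of these changes lie along one chain of carbons running from C3 to C5.

The step drawn here, read from left to right, is a 6 pi electrocyclic ring closure.

Now read the two molecules slowly, as you would at the board. On the left stands an open chain, a triene, and you can walk along it atom by atom: C3, C7, C6, C1, C9, C5. Where are its double bonds? They are C3-C7, C1-C6 and C5-C9, and the single bonds C6-C7 and C9-C1 link them. On the right stands a cyclohexadiene, a six-membered ring with two double bonds. Walk around that ring too: C3, C5, C9, C1, C6, C7, and back to C3. Its double bonds are now C9-C1 and C6-C7, and C3 and C5 are its two saturated ring carbons, joined by the new bond.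

What does this step carry at the reacting atoms? The two ends of the chain differ. C5 is a bare methylene end with two hydrogens and no substituent. C3 holds one hydrogen and a cyclopropyl group. The four inner carbons, C7, C6, C1 and C9, hold one hydrogen each. None of the bonds of the cyclopropyl group is among those that change; the group simply stays on C3. What about the drawn double-bond geometry? At C3-C7 the cyclopropyl group and C6 are drawn trans, and at C1-C6 the carbons C7 and C9 are drawn cis. In the product, C3 carries hydrogen, the cyclopropyl group, C5 and C7, four different neighbours, and it is drawn as a stereocentre with one configuration.

At B3LYP-D3(BJ)/def2-SVP in the gas phase: electronic energies, counted from the minimum at the reactant end of the path; a bond's progress is the share made of its change in Wiberg bond order between the path's two ends. 20.1 kcal/mol up to the saddle point, -21.7 kcal/mol from end to end of the path. The saddle point has C5-C3 at 2.27 Å (bond order 0.41). At the saddle point the forming bond has come 41% of its way; its class, 174 steps computed alike, has a median of 40%, with eight of ten from 37% to 41%: this step lies at the upper edge of that span, within a point of its end. Up to a reaction energy of -22.7 kcal/mol, their median, these steps make up the more downhill half, with saddle points at a median of 41%; the other half at 39%: 2 points apart, the more downhill half the further along, but step by step the tie is weak (a correlation of -0.45 between reaction energy and progress; short of -0.50): in this class the two halves do not part clearly; this step is of the less downhill half. Its class beside two others computed alike, in the order of their median reaction energies; each gives that median and the median of how far the bonds have come at the saddle points: a 1,3-dipolar cycloaddition of a nitrile imine to an alkyne, 149 steps: -107.9 kcal/mol, 15%; this step's class, 174 steps: -22.7 kcal/mol, 40%; a Chugaev elimination, 42 steps: +2.6 kcal/mol, 45%. Within 3 points of the median of this step's class: there lie eight of ten or more of its steps, and so much a next step of the class has to allow for.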